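`O=[C:4]1[CH2:3][C@@:5](c2cccnc2)(C(F)(F)F)[O:2]1`

Start with the ring. The reactant is built around a four-membered ring. In it, C4 is bonded to O2 and to C3, and C5 closes the circuit by bonding to both C3 and O2. C4 also carries the carbonyl oxygen outside the ring, so C4 and O2 make up the ester unit of a lactone. C3 is a methylene carbon between the carbonyl carbon and the substituted carbon. C5 is quaternary: besides its two ring bonds it bears a pyridyl ring and a trifluoromethyl group.

What does the drawn step do to this ring? The step as drawn runs `O=[C:4]1[CH2:3][C@@:5](c2cccnc2)(C(F)(F)F)[O:2]1>>O=[C:4]=[O:2].FC(F)(F)[C:5](c1cccnc1)=[CH2:3]`. The step drawn here, read from left to right, is a loss of carbon dioxide from a beta-lactone ([2+2] cycloreversion to an alkene). Reading the two sides against each other, C3-C4 and C5-O2 break, C3-C5 rises to a double bond and O2-C4 rises to a double bond. C4 and O2 leave as carbon dioxide, and the alkene has C3 as its methylene end, with C5 holding the pyridyl ring and the trifluoromethyl group.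

How many stages should the path have? From the structures the forecaster expected no intermediate. It reasoned that the fragments would separate through one transition state.

Which of the breaking bonds should move ahead? The forecaster reasoned that C5-O2 would change before C3-C4. It thought that the ester oxygen would assist the stretching of C5-O2 by sharing its electrons into the developing carbon dioxide unit. It argued that C3-C4 would be the stronger bond. It expected that bond to loosen only once the ring oxygen had pulled away and the carbonyl carbon began to linearize.

Where should the transition state lie, and how high? The forecaster thought that the pyridyl ring would be a poor donor to C5. It expected the trifluoromethyl group to destabilize any cationic character there. These two effects should push the transition state toward the middle of the path. They should also raise the barrier above what a lactone with a donor on C5 would need. The forecaster expected both ring bonds to stretch substantially before the new double bonds gave much back.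

Now the calculation. From here on, energies are given in electronic energy at B3LYP-D3(BJ)/def2-SVP in the gas phase, unless something else is named, and a barrier is counted from the minimum at the reactant end of the path. For how far a bond has changed, the bond orders are of Wiberg's kind, in the IAO basis.

What stands in the ring near the start of the stretch in which the bonds change? The ring bonds C3-C4 and C5-O2 are the ones to look at. At 6% of the stretch of the path in which the bonds change the electronic energy at B3LYP-D3(BJ)/def2-SVP in the gas phase is 11.8 kcal/mol above the minimum at the reactant end of the path, with C3-C4 at 1.52 Å (bond order 0.93), C5-O2 at 1.68 Å (0.79).

Where does the highest point of the path lie, and how high is it? The transition state comes at 57% of the stretch of the path in which the bonds change. The climb to it amounts to a barrier in electronic energy above the minimum at the reactant end of the path at B3LYP-D3(BJ)/def2-SVP in the gas phase that comes to 38.2 kcal/mol. Beside it stands a barrier in electronic energy above the minimum at the reactant end of the path at ωB97M-V/def2-TZVP//B3LYP-D3(BJ)/def2-SVP in the gas phase that comes to 45.0 kcal/mol. On that height, the blind forecast of 43.0 kcal/mol for the barrier in electronic energy above the minimum at the reactant end of the path at B3LYP-D3(BJ)/def2-SVP in the gas phase was 4.8 kcal/mol too high. For the place of the transition state, the blind forecast that the transition state would be central holds: judged by how far the bond changes have come, the transition state is central.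

Is there a stop on the way, an intermediate between the ring and the fragments? The forecast that the path would run in one stage holds: the path runs in one stage.

Do the two bonds change together, or one after the other? C5-O2 is half changed at 41% of the stretch of the path in which the bonds change, and C3-C4 is half changed at 62% of that stretch. At the transition state, C3-C4 is less advanced than C5-O2. Then the sequence: the blind forecast that C5-O2 would change before C3-C4 along the path has the numbers leaning its way: they put C5-O2 ahead, though not by enough on every measure for a firm call.

What is left of C3-C4 and C5-O2 near the far edge of the stretch? At 95% of the stretch of the path in which the bonds change the electronic energy at B3LYP-D3(BJ)/def2-SVP in the gas phase is 14.8 kcal/mol above the minimum at the reactant end of the path, with C3-C4 at 2.18 Å (bond order 0.10), C5-O2 at 2.34 Å (0.02). The point at 95% of that stretch is not the path's end: its energy stands 30.2 kcal/mol above the minimum at the product end of the path. The step carries a -15.4 kcal/mol reaction energy in electronic energy between the minima at the two ends of the path at B3LYP-D3(BJ)/def2-SVP in the gas phase.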